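Which bonds change in this step, and what correction does its barrier carry? The groups on the reacting atoms can be read off the reaction as drawn: `O=C1CC[N+:5](=[CH2:2])[N-:4]1.CO[C:3](C)=[CH2:7]>>CO[C@@:3]1(C)[N:4]2C(=O)CC[N:5]2[CH2:2][CH2:7]1`. The step drawn here, read from left to right, is a 1,3-dipolar cycloaddition of an azomethine imine to an alkene. The dipole `O=C1CC[N+:5](=[CH2:2])[N-:4]1` is a five-membered ring in which N5 carries the formal positive charge and a double bond to an exocyclic methylene, C2. Its ring neighbour N4 carries the formal negative charge and is bonded to the ring carbonyl carbon. The alkene `CO[C:3](C)=[CH2:7]` has a terminal methylene, C7, and at the other end of its double bond C3, which bears a methoxy group and a methyl group. Two bonds form: C2-C7 forms between the two methylene carbons, and N4-C3 forms between the negatively charged nitrogen and the substituted alkene carbon. C2-N5 drops to a single bond, and C7-C3 drops to a single bond. The product `CO[C@@:3]1(C)[N:4]2C(=O)CC[N:5]2[CH2:2][CH2:7]1` has a new five-membered ring of C3, N4, N5, C2 and C7, fused to the old ring along the nitrogen-nitrogen bond; it has no formal charges, and C3 now bears the methoxy group, the methyl group, N4 and C7. In the steps of this class two molecules meet at the saddle point; either barrier is a height above the separated molecules; energies, harmonic frequencies and geometries are from B3LYP-D3(BJ)/def2-SVP, gas phase. The transition state computed for this step is the exo one; the endo one lies lower in energy. Endo and exo go by the alkene's methyl group here, and not by its ether group. The zero-point energy is the vibrational energy left at absolute zero; the saddle point's share less the starting point's is added to the electronic barrier. A barrier of 5.0 kcal/mol with zero-point energy stands beside this step's electronic barrier of 3.4 kcal/mol: the correction is +1.6 kcal/mol. In the 339 steps counted for this class the median correction is +1.6 kcal/mol, four in five from +1.2 kcal/mol to +1.8 kcal/mol; this step's correction lies inside that range. For a further step of the class: its electronic barrier plus 1.6 kcal/mol, margin 0.4 kcal/mol: enough in at least four of five counted steps. Checked on this step itself: 5.0 kcal/mol from the rule, 5.0 kcal/mol from the calculation, a distance of 0.0 kcal/mol, inside the margin.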